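I start with the drawing: `N#C[C@@H:5]1[C:6](=O)[CH:1]=[C:4]1c1ccc([N+](=O)[O-])cc1>>N#C/[CH:5]=[C:4](/c1ccc([N+](=O)[O-])cc1)[CH:1]=[C:6]=O`. The ring on the left has four atoms: C5, C6, C1 and C4. C6 is the ring carbonyl carbon. C5 carries a hydrogen and the cyano group. C1 carries a hydrogen and is double-bonded to C4. C4 carries the para-nitrophenyl group. On the right, the four-membered ring is gone, and C6 stands between C1 and the oxygen, with a double bond to each.

The step drawn here, read from left to right, is an electrocyclic ring opening of a cyclobutenone to a vinylketene.

Now the bonds. One ring bond breaks: C6-C5. It joins the carbonyl carbon to the carbon with the cyano group. In the drawing, C1-C4 drops to a single bond. C4-C5 rises to a double bond, and C6-C1 rises to a double bond.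

Charges are IAO charges and bond orders are Wiberg bond orders in the IAO basis, at B3LYP-D3(BJ)/def2-SVP. I have four questions. How long is C6-C5 at the saddle point? How much of that bond remains there? Where does that point lie between reactant and product? Does charge collect on either end of the breaking bond?

I take the length of the breaking bond. The calculation has C6-C5 at 1.60 Å at the reactant end of the path. Next comes C6-C5 at 2.16 Å at the transition state.

What remains of that bond? The optimised structure keeps a C6-C5 bond order of 0.37. C6-C5 stands at 61% of its change in bond order.

I turn to the three bonds whose drawn order changes. Here I read a C6-C1 bond order of 1.29, a C4-C5 bond order of 1.19 and a C1-C4 bond order of 1.43.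

Where does this place the saddle point? The transition state is late. And how many stages are there? The path runs in one stage.

Now the charges at both ends of the breaking bond. At the carbonyl end I read a charge of 0.39 e on C6 at the reactant end of the path and a charge of 0.44 e on C6 at the transition state. At the cyano end I read a charge of -0.21 e on C5 at the reactant end of the path and a charge of -0.29 e on C5 at the transition state.

How high is the climb? The level is ωB97M-V/def2-TZVP//B3LYP-D3(BJ)/def2-SVP in the gas phase and the energies are given in electronic energy with zero-point energy, unless something else is named; a barrier is counted from the minimum at the reactant end of the path. The climb comes out as a 22.7 kcal/mol barrier at ωB97M-V/def2-TZVP//B3LYP-D3(BJ)/def2-SVP in the gas phase, in electronic energy with zero-point energy, above the minimum at the reactant end of the path.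

Where does the step end? The calculation closes it with a reaction energy of -5.0 kcal/mol at ωB97M-V/def2-TZVP//B3LYP-D3(BJ)/def2-SVP in the gas phase, in electronic energy with zero-point energy, between the minima at the two ends of the path.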